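What happens, bond by bond, when this azimine meets this alkene, and how high is the barrier?

Let us read the groups on the reacting atoms off the drawing: `CC(=O)[N-:9]/[N+:2](C)=[N:8]/C.C/[CH:4]=[CH:7]/CC#N>>CC(=O)[N:9]1[N:2](C)[N:8](C)[C@H:7](CC#N)[C@H:4]1C`. The step drawn here, read from left to right, is a 1,3-dipolar cycloaddition of an azimine to an alkene.

Take the azimine, the left-hand molecule, a chain of three nitrogens: N9, N2 and N8. N9, at one end, carries an acetyl group and the formal negative charge. N2, in the middle, carries a methyl group and the formal positive charge. N8, at the other end, carries a methyl group and is joined to N2 by a double bond.

Now the alkene, the right-hand molecule. Its double bond joins C4 and C7, it is drawn trans, and each of these two carbons holds one hydrogen. C4 carries a methyl group. C7 carries a methylene group, and that methylene carries the cyano group, so the cyano group stands one carbon away from C7.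

Which bonds change? Each end of the nitrogen chain meets one alkene carbon: N8-C7 forms, and N9-C4 forms. That makes two new bonds. In the same step, N8-N2 drops to a single bond, and C7-C4 drops to a single bond.

The product holds a new five-membered ring made of the three nitrogens and the two former alkene carbons. Its formal charges are gone, and C4 and C7 are now stereocentres, each bearing a ring nitrogen.

Electronic energies in the gas phase, barriers from the separated molecules; both levels on geometries from B3LYP-D3(BJ)/def2-SVP. This step's numbers are for its exo transition state. Between B3LYP-D3(BJ)/def2-SVP and B3LYP-D3(BJ)/def2-TZVP this step's barrier moves by +6.6 kcal/mol: from 6.7 kcal/mol to 13.3 kcal/mol. Over 154 steps of the class, computed alike, that change has a median of +6.4 kcal/mol; its middle eight tenths run from +4.5 kcal/mol to +7.8 kcal/mol: this step lies inside that span. In eight of ten or more of these steps the class's median, added to the barrier at B3LYP-D3(BJ)/def2-SVP, gave the barrier at B3LYP-D3(BJ)/def2-TZVP to within 1.9 kcal/mol: on a next step of the class computed alike allow for that much. Held against this step: the sum, 13.1 kcal/mol, lies 0.2 kcal/mol from the barrier at B3LYP-D3(BJ)/def2-TZVP, 13.3 kcal/mol: inside the allowance.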